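`Br[c:7]1[cH:5][cH:2]o[cH:1]1.COC(=O)[C:3](F)=[CH2:6]>>COC(=O)[C@:3]1(F)[C@H:1]2O[C@H:2]([CH:5]=[C:7]2Br)[CH2:6]1`

`Br[c:7]1[cH:5][cH:2]o[cH:1]1.COC(=O)[C:3](Cl)=[CH2:6]>>COC(=O)[C@@:3]1(Cl)[C@@H:1]2O[C@@H:2]([CH:5]=[C:7]2Br)[CH2:6]1`

The two reactions drawn here belong to one class: read from left to right, each is a Diels-Alder reaction.

The single change between the two structures is the halogen on C3: fluorine in the fluoro member, chlorine in the chloro member. Everything else is common to both reactions. The diene is a furan ring with hydrogen on C1, C2 and C5 and bromine on C7; C1 and C2 are the two ring carbons bonded to oxygen. The dienophile is a methyl acrylate whose double bond C6-C3 joins a methylene end, C6, to C3, which also bears the ester group. Two bonds form, C2-C6 and C1-C3, and no bond breaks. C6-C3 drops to a single bond, as do C2-C5 and C7-C1, while C5-C7 rises to a double bond. The halogen that differs sits directly on C3, an atom that gains a bond, to C1. Each product is a bicyclic ether: a six-membered carbon ring of C1, C3, C6, C2, C5 and C7, bridged by oxygen between C1 and C2, with bromine on the alkene carbon C7.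

Which barrier is the lower is said only for gaps over 1.0 kcal/mol; no structure is optimised anew for either level: the geometries are those of B3LYP-D3(BJ)/def2-SVP; a barrier means, for both members, the height above the separated molecules; the barriers are given in electronic energy, in the gas phase. For the fluoro member the barrier at B3LYP-D3(BJ)/def2-SVP is 15.5 kcal/mol, for the chloro member it is 13.1 kcal/mol; between the two lies a gap of 2.4 kcal/mol, the chloro member being the lower. The fluoro member's barrier stands at 19.3 kcal/mol and the chloro member's at 17.1 kcal/mol at B3LYP-D3(BJ)/def2-TZVP, a gap of 2.2 kcal/mol with the chloro member as the lower. The fluoro member's barrier moves by +3.8 kcal/mol from B3LYP-D3(BJ)/def2-SVP to B3LYP-D3(BJ)/def2-TZVP, the chloro member's by +4.0 kcal/mol; the gap between the two, counted as the chloro member's barrier less the fluoro member's, changes from -2.4 kcal/mol to -2.2 kcal/mol, by 0.2 kcal/mol. For the 3,914 pairs counted in this class, which 4,151 reactions make up, barriers move by 4.1 kcal/mol in the median, gaps by 0.3 kcal/mol, each taken without its sign; in eight of ten pairs the gap moves by 0.7 kcal/mol at most; taken over the 2,277 pairs whose gap is called at B3LYP-D3(BJ)/def2-SVP: the same order at B3LYP-D3(BJ)/def2-TZVP in 1,999, the other order in 3, too close to call in 275; the class's count takes in this pair too. As for a further pair of this class, the gap at B3LYP-D3(BJ)/def2-SVP carries over to B3LYP-D3(BJ)/def2-TZVP as it is, within 0.7 kcal/mol in eight cases of ten; against a gap's 0.3 kcal/mol, a barrier's own median move is 4.1 kcal/mol: twice as much or more; the 0.7 kcal/mol comes from the spread of the gaps' moves and says nothing of the error of either level. For this pair the gap's move is 0.2 kcal/mol: within the 0.7 kcal/mol that covers eight cases of ten; the chloro member has the lower barrier at B3LYP-D3(BJ)/def2-SVP and at B3LYP-D3(BJ)/def2-TZVP alike: the order holds.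

How often such an estimate holds was counted on some computed cases of the class; for further cases it may hold less often.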